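`CC(=O)[C@@H:9]1[CH2:8][C:6](c2ccccc2)=[N:3]1>>CC(=O)/[CH:9]=[N:3]\[C:6](c1ccccc1)=[CH2:8]`

`c1ccc([C:6]2=[N:3][C@H:9](C3CC3)[CH2:8]2)cc1>>c1ccc([C:6](/[N:3]=[CH:9]\C2CC2)=[CH2:8])cc1`

Each of the two reactions drawn here, read from left to right, is a four-electron ring opening of a 1-azetine.

The single change between the two structures is the group on C9: the acetyl member carries an acetyl group there, the cyclopropyl member a cyclopropyl group. Each reactant is built on a four-membered ring of one nitrogen and three carbons, with a phenyl group on one ring carbon. Read round the ring by its labels, C6 is double-bonded to N3, N3 is bonded to C9, C9 to the methylene carbon C8, and C8 back to C6. The phenyl group stands on C6, and C9 bears one hydrogen beside the varied group. In both reactions the one bond that breaks is C8-C9, and none forms. As drawn, C8-C6 rises to a double bond, N3-C9 rises to a double bond, and C6-N3 drops to a single bond. The varied group is attached directly to C9, one of the two atoms of the breaking bond. Each product is an open chain running from the methylene end C8 through C6 and N3 to C9, with the phenyl group still on C6 and the varied group still on C9. The acetyl carbonyl and the cyclopropyl ring are drawn unchanged.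

Gaps of 1.0 kcal/mol or less are left uncalled; the geometries come from the gas phase for both media; the numbers compared are electronic energies at B3LYP-D3(BJ)/def2-SVP; both members' barriers are counted from the reactant at its lowest located minimum.

In the gas phase one finds a barrier of 33.1 kcal/mol for the acetyl member and of 36.6 kcal/mol for the cyclopropyl member: the acetyl member has the lower one, by 3.5 kcal/mol.

In a conductor-like polarizable continuum model of toluene, the acetyl member has a barrier of 32.4 kcal/mol and the cyclopropyl member one of 36.8 kcal/mol, a gap of 4.4 kcal/mol with the acetyl member as the lower.

Going from the gas phase to the conductor-like model of toluene, the barrier of the acetyl member moves by -0.7 kcal/mol, that of the cyclopropyl member by +0.2 kcal/mol; the gap, the cyclopropyl member's barrier less the acetyl member's, goes from +3.5 kcal/mol to +4.4 kcal/mol: a move of 0.9 kcal/mol.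

With 399 pairs of 336 reactions of this class counted, by size, the median move is 0.2 kcal/mol for a barrier and 0.2 kcal/mol for a gap, and eight gaps of ten move by 0.5 kcal/mol or less; the order that is called in the gas phase, in 266 pairs, stands in the conductor-like model of toluene in 256, is turned round in none and is too close to call in 10; this pair is one of those counted.

With a further pair of the class in view, the estimate of the gap in the conductor-like model of toluene is the gap in the gas phase, to within 0.5 kcal/mol in eight cases of ten; a barrier by itself moves by 0.2 kcal/mol in the median, no further than a gap (0.2 kcal/mol); none of these numbers says how accurate the continuum model is.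

For this pair the gap's move is 0.9 kcal/mol: beyond the 0.5 kcal/mol of eight in ten; the order of the two holds, with the acetyl member the lower in the gas phase as in the conductor-like model of toluene.

How often such an estimate holds was counted on some computed cases of the class; for further cases it may hold less often.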